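`CC[C:7]#[N+:8][CH-:3][C:9](C)=[O:5]`

Which bonds have to be made and broken? C7-O5 forms, and it is the one new bond in the drawing; no bond breaks outright. Three further bonds are drawn differently on the two sides. C9-O5 starts as the double bond of a carbonyl group and ends inside a ring. C7-N8 starts as a triple bond and ends inside the same ring. C3-C9 starts as a single bond beside the formally negative C3 and ends there too. The reactant carries a formal plus on N8 and a formal minus on C3, and the product carries neither. The ethyl member shows the whole change: `CC[C:7]#[N+:8][CH-:3][C:9](C)=[O:5]>>CC[c:7]1[n:8][cH:3][c:9](C)[o:5]1`. Its product `CCc1ncc(C)o1` is a five-membered ring with one nitrogen and one oxygen in it.

What differs from member to member? Only the group on C7, and that position deserves a careful look: the group is attached directly to the atom that takes up O5. The methyl group on C9 and the hydrogen on C3 are the same throughout. Read as drawn, the four groups fall into two pairs. The ethyl member `CC[C:7]#[N+:8][CH-:3][C:9](C)=[O:5]` and the (trimethylsilyl)methyl member `C[C:9](=[O:5])[CH-:3][N+:8]#[C:7]C[Si](C)(C)C` both join C7 through a methylene carbon, which bears a methyl group in the one and a trimethylsilyl group in the other. The tert-butyl member `C[C:9](=[O:5])[CH-:3][N+:8]#[C:7]C(C)(C)C` and the trifluoromethyl member `C[C:9](=[O:5])[CH-:3][N+:8]#[C:7]C(F)(F)F` both join C7 through a carbon with no hydrogen on it, which bears three methyl groups in the one and three fluorine atoms in the other.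

A drawing gives connections and no energies. What has to be known? How high is the barrier to closing the ring in each member, and do the two pairs stay together when the barriers are set in a row?

Any number needs its convention stated: barriers are counted from the reactant at its lowest located minimum; unless something else is named they are given in electronic energy, in the gas phase, at ωB97M-V/def2-TZVP//B3LYP-D3(BJ)/def2-SVP. Across the four members, in rising order of the barrier in electronic energy above the reactant at its lowest located minimum at ωB97M-V/def2-TZVP//B3LYP-D3(BJ)/def2-SVP in the gas phase: the tert-butyl member, 0.3 kcal/mol, and the (trimethylsilyl)methyl member, 0.6 kcal/mol, and the ethyl member, 0.7 kcal/mol, about the same; the trifluoromethyl member, 3.9 kcal/mol. How wide is the spread, exactly? The calculation places it at a range of 3.6 kcal/mol between the lowest and the highest value of the barrier in electronic energy above the reactant at its lowest located minimum at ωB97M-V/def2-TZVP//B3LYP-D3(BJ)/def2-SVP in the gas phase in the series. A second spread belongs beside it, from the functional used for the geometries: a range of 2.6 kcal/mol between the lowest and the highest value of the barrier in electronic energy above the reactant at its lowest located minimum at B3LYP-D3(BJ)/def2-SVP in the gas phase in the series.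

A barrier alone leaves a further question open. Does the energy of the whole ring closure change from member to member in the same row, or in another one? The two end points of each reaction have to be compared to find out. Across the series, in rising order of the reaction energy in electronic energy between the separate, relaxed molecules of the two sides at ωB97M-V/def2-TZVP//B3LYP-D3(BJ)/def2-SVP in the gas phase: the trifluoromethyl member, -49.8 kcal/mol; the ethyl member, -48.1 kcal/mol, and the tert-butyl member, -48.0 kcal/mol, about the same; the (trimethylsilyl)methyl member, -42.2 kcal/mol.

End points, though, say nothing directly about the saddle point. What does the new bond look like there, in each member? Answering that calls for a definition of the measure: bond orders are Wiberg bond orders in the IAO basis, at B3LYP-D3(BJ)/def2-SVP. The plainest quantity is a distance, and for the four optimised structures, in rising order of the length of C7-O5 at the transition state: the (trimethylsilyl)methyl member, 2.40 Å; the trifluoromethyl member, 2.45 Å; the ethyl member, 2.53 Å, and the tert-butyl member, 2.55 Å, about the same.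

A distance is one measure, and the share of the bond-order change is another. How far has the new bond come in each member? For the members with plain alkyl groups, C7-O5 stands at 9% of its change in bond order at the transition state of the ethyl member, and C7-O5 stands at 9% of its change in bond order at the transition state of the tert-butyl member. The remaining two members complete the set: C7-O5 stands at 13% of its change in bond order at the transition state of the (trimethylsilyl)methyl member, and C7-O5 stands at 12% of its change in bond order at the transition state of the trifluoromethyl member.

Where, then, does the saddle point stand on the path from the open chain to the ring? The transition state is early in all four members.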